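Notes to self on this rearrangement, starting from the drawing. The reactant is `C/[N:8]=[C:4](/C)[CH:9](N)[N:1](C)N`. C4 is the imine carbon: it carries a methyl group and is double-bonded to N8, which carries a methyl group of its own. Next to C4 sits C9, a carbon with one hydrogen, an amino group, and N1. N1 is the inner nitrogen of a hydrazine unit: it has a methyl group and an amino group on it. The product is `C[N:8]1[C:4](C)([N:1](C)N)[CH:9]1N`, where N8, C4 and C9 make a three-membered ring and N1 now hangs on C4.

Reading the bonds off the two drawings: C9-N1 breaks, N1-C4 forms, and C9-N8 forms to close the small ring. C4-N8 drops to a single bond. So N1 moves over by one carbon, from C9 to C4, while N8 reaches across to the carbon that N1 leaves. The reacting atoms N1, C4, N8 and C9 form a ring of four atoms at the transition state.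

What would one say without any numbers? The forecaster pictured a displacement at C9 by the lone pair on N8 with N1 as the leaving group. It reasoned that the amino group on C9 could steady the positive charge growing there, so that C9-N1 could stretch before anything else moved. The forecaster argued that N1-C4 would need C4 to give up its imine character and would therefore come after the cleavage. From that uneven timing it expected one saddle point but two recognisable phases along the path. The forecaster thought that building a small ring, spending the imine double bond and separating charge with no surroundings to help should push the transition state toward the product side. It expected the same factors to make the barrier high, and it guessed that the nitrogen lone pairs would take something off it.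

Now the calculation. Conventions up front: what follows is electronic energy at B3LYP-D3(BJ)/def2-SVP in the gas phase wherever nothing else is named, with each barrier counted from the minimum at the reactant end of the path. Also, the charges are IAO charges and the bond orders are of Wiberg's kind, in the IAO basis.

Where do the three bonds stand at the start of the stretch, with N1 still on C9? There, 1% into the stretch of the path in which the bonds change, the electronic energy at B3LYP-D3(BJ)/def2-SVP in the gas phase stands at 17.2 kcal/mol above the minimum at the reactant end of the path; N1-C4 is 2.31 Å long (bond order 0.07), C9-N8 is 2.47 Å long (0.04), C9-N1 is 1.60 Å long (0.84).

The next thing to look for is the top of the path. The climb comes out as a barrier of 65.5 kcal/mol in electronic energy above the minimum at the reactant end of the path at B3LYP-D3(BJ)/def2-SVP in the gas phase. Beside it, on the same geometry, stands a barrier of 69.2 kcal/mol in electronic energy above the minimum at the reactant end of the path at ωB97M-V/def2-TZVP//B3LYP-D3(BJ)/def2-SVP in the gas phase. On the height: the blind forecast of 37.0 kcal/mol for the barrier in electronic energy above the minimum at the reactant end of the path at B3LYP-D3(BJ)/def2-SVP in the gas phase was 28.5 kcal/mol too low.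

As for where the top sits, the transition state lies at 47% of the stretch of the path in which the bonds change. The blind forecast that the transition state would be late does not hold: judged by how far the bond changes have come, the transition state is central.

Then the sequence of the bond changes. For the ring closure against the migration, along the path C9-N8 lags behind N1-C4. Likewise, along the path C9-N1 changes before C9-N8. Between the cleavage and the reattachment of N1, the blind forecast that C9-N1 would change before N1-C4 along the path stays open: the calculation does not settle it. Regarding the shape of the path, the forecast that the path would run in two stages does not hold: the path has a single stage.

What is left to check is the product end, where N1 is on C4 and the ring bond from N8 to C9 is the one to watch: 100% into the stretch of the path in which the bonds change, the electronic energy at B3LYP-D3(BJ)/def2-SVP in the gas phase stands at 36.5 kcal/mol above the minimum at the reactant end of the path; N1-C4 is 1.44 Å long (bond order 0.98), C9-N8 is 1.66 Å long (0.80), C9-N1 is 2.50 Å long (0.04).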